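How much does the barrier of this step depend on the level of theory?

Let us begin with the drawing: `CC(=O)[CH:2]=[N+:1]=[N-:8].CC[C:3]#[C:4]C>>CC[C:3]1=[C:4](C)[C@H:2](C(C)=O)[N:1]=[N:8]1`. C2 carries one hydrogen and a carbonyl group that ends in a methyl group, and it is bonded to N1, which in turn is bonded to the terminal nitrogen N8. In the other molecule, C3 carries an ethyl group and C4 a methyl group. Two bonds form, C2-C4 and N8-C3, and C2, N1, N8, C3 and C4 make up the five-membered ring of the product. C2-N1 drops to a single bond, and C4-C3 is drawn double in the product.

As drawn, from left to right, this step is a 1,3-dipolar cycloaddition of a diazo compound to an alkyne.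

The saddle point and the minima on both sides were optimised at B3LYP-D3(BJ)/def2-SVP, and every other level here is a single point on those geometries. At the saddle point, the reacting atoms form a ring of five atoms. Two questions are open. What barrier does each level give? And how far does each one lie from the value at the geometry's own level?

Let us fix the convention: the level is B3LYP-D3(BJ)/def2-SVP in the gas phase, the energies are given in electronic energy and a barrier is counted from the separated molecules, unless something else is named. The calculation finds a 16.1 kcal/mol barrier above the separated molecules, in electronic energy at B3LYP-D3(BJ)/def2-SVP in the gas phase. The first single point comes to a 22.5 kcal/mol barrier above the separated molecules, in electronic energy at M06-2X/def2-TZVP//B3LYP-D3(BJ)/def2-SVP in the gas phase. The second single point comes to a 15.7 kcal/mol barrier above the separated molecules, in electronic energy at PBE0-D3(BJ)/def2-SVP//B3LYP-D3(BJ)/def2-SVP in the gas phase.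

Now the reaction energies, taken from the two starting molecules to the ring. The geometry's own level yields a reaction energy of -46.6 kcal/mol between the separate, relaxed molecules of the two sides, in electronic energy at B3LYP-D3(BJ)/def2-SVP in the gas phase. The first single point yields a reaction energy of -43.0 kcal/mol between the separate, relaxed molecules of the two sides, in electronic energy at M06-2X/def2-TZVP//B3LYP-D3(BJ)/def2-SVP in the gas phase. The second single point yields a reaction energy of -55.0 kcal/mol between the separate, relaxed molecules of the two sides, in electronic energy at PBE0-D3(BJ)/def2-SVP//B3LYP-D3(BJ)/def2-SVP in the gas phase.

That leaves the second question, the shifts of the barrier, which we take in the same order.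

Set against B3LYP-D3(BJ)/def2-SVP, M06-2X/def2-TZVP//B3LYP-D3(BJ)/def2-SVP raises the barrier, counted from the separated molecules, by 6.4 kcal/mol; both barriers are in electronic energy in the gas phase.

Set against B3LYP-D3(BJ)/def2-SVP, PBE0-D3(BJ)/def2-SVP//B3LYP-D3(BJ)/def2-SVP moves the barrier, counted from the separated molecules, by 0.4 kcal/mol: the two values count as about the same; both barriers are in electronic energy in the gas phase.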